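`CC[C:4](C)=[N+:2]=[N-:8].N#CC[C:7]#[CH:9]>>CC[C@:4]1(C)[N:2]=[N:8][C:7](CC#N)=[CH:9]1`

`CC[C:4](C)=[N+:2]=[N-:8].c1cc([C:7]#[CH:9])ccn1>>CC[C@:4]1(C)[N:2]=[N:8][C:7](c2ccncc2)=[CH:9]1`

The pair shown is made of two reactions of a single class: from left to right as drawn, a 1,3-dipolar cycloaddition of a diazo compound to an alkyne each time.

Both the cyanomethyl member and the 4-pyridyl member have the same diazo compound, `CC[C:4](C)=[N+:2]=[N-:8]`, on the left-hand side: C4 carries a methyl and an ethyl group and is joined to N2 by a double bond, N2 bears the positive formal charge, and the terminal N8 bears the negative one. The second molecule on that side is a terminal alkyne, with the triple bond C9-C7 and a hydrogen on C9: `N#CC[C:7]#[CH:9]` in the cyanomethyl member, `c1cc([C:7]#[CH:9])ccn1` in the 4-pyridyl member. The right-hand side of each reaction holds one neutral molecule, a five-membered ring of C4, N2, N8, C7 and C9: `CC[C@:4]1(C)[N:2]=[N:8][C:7](CC#N)=[CH:9]1` in the cyanomethyl member, `CC[C@:4]1(C)[N:2]=[N:8][C:7](c2ccncc2)=[CH:9]1` in the 4-pyridyl member. Two bonds are new there, C4-C9 and N8-C7. C4-N2 drops to a single bond, and C9-C7 is a double bond on this side. No bond between the labelled atoms is gone. The one group that is changed sits on C7, an atom whose bonds change, on both sides of the reaction. In the cyanomethyl member it is joined to C7 through its methylene carbon, with the cyano group one atom off. In the 4-pyridyl member it is a ring joined to C7 through the carbon opposite the ring nitrogen.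

The four numbers rest on the structures optimised at B3LYP-D3(BJ)/def2-SVP; a reaction energy is, for both members, the difference between the separate, relaxed molecules of the two sides, left-hand side subtracted from right-hand side; gas phase and electronic energy are common to the four reaction energies; a difference of 1.0 kcal/mol or less is too close to call; above that, the lower reaction energy is the more negative or less positive one. At M06-2X/def2-TZVP the reaction energy of the cyanomethyl member is -59.1 kcal/mol and that of the 4-pyridyl member -56.3 kcal/mol: a difference of 2.8 kcal/mol, and the cyanomethyl member lies lower. The reaction energies at ωB97M-V/def2-TZVP are -64.3 kcal/mol (the cyanomethyl member) and -61.6 kcal/mol (the 4-pyridyl member): a difference of 2.7 kcal/mol, and the cyanomethyl member lies lower. Run the 4-pyridyl member's reaction forwards and the cyanomethyl member's backwards, on paper: the energy of that exchange is the 4-pyridyl member's reaction energy less the cyanomethyl member's. The cyanomethyl member's reaction energy shifts by -5.2 kcal/mol between M06-2X/def2-TZVP and ωB97M-V/def2-TZVP; the 4-pyridyl member's shifts by -5.3 kcal/mol; that takes the difference from +2.8 kcal/mol to +2.7 kcal/mol: a change of 0.1 kcal/mol. Within the class (329 counted pairs from 315 reactions), 0.4 kcal/mol is the median size of a difference's change, 5.1 kcal/mol that of a reaction energy's shift; in eight pairs out of ten the change is 0.7 kcal/mol or less; of 261 pairs with a lower member at M06-2X/def2-TZVP, that member is still the lower at ωB97M-V/def2-TZVP in 254, the other one in none, and the call is too close in 7; this pair is part of that count. Looking ahead to the next pair of this class, the difference at ωB97M-V/def2-TZVP can be put equal to the one at M06-2X/def2-TZVP, a rule that is off by 0.7 kcal/mol or less eight times out of ten; the lower member stays the lower in 254 of 261 pairs that can be ranked; the 0.4 kcal/mol of a difference compares with 5.1 kcal/mol for a reaction energy on its own: at least double; the counts compare one setting with the other and give no verdict on either level. Held against that rule, this pair's difference changes by 0.1 kcal/mol, within the rule's 0.7 kcal/mol; the cyanomethyl member stays the lower member, at M06-2X/def2-TZVP and at ωB97M-V/def2-TZVP.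

How often such an estimate holds was counted on some computed cases of the class; for further cases it may hold less often.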